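Which bonds differ between the two sides of `COc1co[c:7]([N:6]=[N+:3]=[N-:8])[n:4]1>>COc1co[c:7]2[n:6][n:3][n:8][n:4]12`, and what sits at the atoms that carry them?

As drawn, from left to right, this step is an azide-tetrazole ring closure.

The reactant is an oxazole, a five-membered ring with two substituents, a methoxy group and an azide group. The azide group stands on C7 through N6, and its chain runs on through N3 to the terminal N8. C7 is the ring carbon next to the ring oxygen. N4 is the ring nitrogen beside C7, and the methoxy group sits on a ring carbon one bond away from N4. As drawn, the azide group carries a formal plus charge on N3 and a formal minus charge on N8.

The product is an isomer of the reactant and carries no formal charges. It consists of two five-membered rings that share one bond: the oxazole ring and a new ring of one carbon and four nitrogens. The new bond is N4-N8, and it joins the terminal atom of the azide group to the ring nitrogen of the oxazole. No drawn bond breaks. The new ring runs from C7 through N6, N3 and N8 to N4. N4 has two bonds in the reactant and three in the product, where it is one of the two atoms shared by the rings; C7 is the other. With alternating bonds written into the rings, C7-N6 rises to a double bond, and C7-N4 and N6-N3 each drop to a single bond.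

In this class one molecule becomes another; a reaction energy here is the product side's energy less the reactant side's, taken between the reactant and the product, each at its lowest located minimum; geometries, harmonic frequencies and energies are all computed at B3LYP-D3(BJ)/def2-SVP in the gas phase; 298.15 K, every species an ideal gas at 1 atm. This step's reaction energy is 18.9 kcal/mol in electronic energy and 20.9 kcal/mol in free energy: a correction of +2.0 kcal/mol. The number of molecules stays the same, so translation and nearly all rotation carry over: the entropy term alone comes to +1.8 kcal/mol; zero-point energy and thermal enthalpy make up the other +0.2 kcal/mol of the correction. Over all 14,077 computed steps in which one molecule becomes another, whatever their class, none larger than 26 non-hydrogen atoms, the median correction is 0.0 kcal/mol, four in five from -1.7 kcal/mol to +2.8 kcal/mol; where no class is known, nothing is added to the electronic reaction energy; keep a margin of 2.8 kcal/mol. Counting this class alone, 401 steps give a median correction of +2.2 kcal/mol, four in five between +1.9 kcal/mol and +2.7 kcal/mol; this step's own correction lies inside that range. For a further step of the class: add 2.2 kcal/mol to its electronic reaction energy to obtain the one in free energy; margin 0.5 kcal/mol (how far that range reaches from its median); what the margin covers is the correction's spread, not the error of a reaction energy. On this step the coarser rule adds nothing: 18.9 kcal/mol against 20.9 kcal/mol computed, 2.0 kcal/mol apart, inside the coarser rule's margin of 2.8 kcal/mol. Worked with the class's median, 18.9 kcal/mol plus 2.2 kcal/mol comes to 21.1 kcal/mol, 0.2 kcal/mol from the computed 20.9 kcal/mol, inside the class's margin of 0.5 kcal/mol; the nearer estimate is the class's.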